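Good, let us take the drawing group by group, and you keep your pencil on the labelled atoms. Here is the step as a whole: `CS(=O)(=O)[N:5]=[N+:2]=[N-:8].COC(=O)C[C:7]#[CH:3]>>COC(=O)C[c:7]1[n:5](S(C)(=O)=O)[n:2][n:8][cH:3]1`. The step drawn here, read from left to right, is a 1,3-dipolar cycloaddition of an azide to an alkyne.

Start with the azide, `CS(=O)(=O)[N:5]=[N+:2]=[N-:8]`. It is a chain of three nitrogen atoms. N5 carries the sulfonyl group, and that sulfur in turn carries a methyl group and two oxygens. N2 stands in the middle of the chain and bears the formal positive charge. N8 is the end of the chain, with the formal negative charge and nothing else on it.

Now the alkyne, `COC(=O)C[C:7]#[CH:3]`. C3 is its terminal carbon and carries the one hydrogen. C7 is the inner alkyne carbon, and it carries a methylene group. That methylene stands between C7 and the carbonyl carbon of the methyl ester.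

The drawing asks you for two new bonds: N5-C7 forms and N8-C3 forms. The sulfonyl group stays on N5, the hydrogen stays on C3 and the methylene stays on C7. The drawn product has a five-membered ring, made of three nitrogens and two carbons.

Now a word on the numbers you are about to meet. What follows is electronic energy at B3LYP-D3(BJ)/def2-SVP in the gas phase, with each barrier counted from the complex of the two partners, wherever nothing else is named. Also, by bond order is meant the Wiberg bond order in the IAO basis.

Put your eye on the pair N5 and C7, then on the pair N8 and C3. 25% into the stretch of the path in which the bonds change, the electronic energy at B3LYP-D3(BJ)/def2-SVP in the gas phase stands at 18.7 kcal/mol above the complex of the two partners; N5-C7 is 2.30 Å long (bond order 0.18), N8-C3 is 2.17 Å long (0.27).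

Where does the transition state for N5-C7 and N8-C3 lie? The transition state comes at 30% of the stretch of the path in which the bonds change. How high is the barrier to N5-C7 and N8-C3? For that climb the calculation has a 19.0 kcal/mol barrier at B3LYP-D3(BJ)/def2-SVP in the gas phase, in electronic energy, above the complex of the two partners, and right beside it stands a 23.5 kcal/mol barrier at ωB97M-V/def2-TZVP//B3LYP-D3(BJ)/def2-SVP in the gas phase, in electronic energy, above the complex of the two partners. How far have N5-C7 and N8-C3 come at the transition state? The two forming bonds have made 22% of their change in bond order at the transition state, on average: by that measure (under 40% early, over 60% late) it is early; where it lies on the way, in per cent of the stretch, is another measure. Along the path the bonds change in one stage.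

Turn again to N5-C7 and N8-C3. 50% into the stretch of the path in which the bonds change, the electronic energy at B3LYP-D3(BJ)/def2-SVP in the gas phase stands at 12.7 kcal/mol above the complex of the two partners; N5-C7 is 2.07 Å long (bond order 0.45), N8-C3 is 1.84 Å long (0.66). At 50% of that stretch the path is not yet at its end: the energy there lies 73.8 kcal/mol above the minimum at the product end of the path. For the step as drawn, the calculation gives a reaction energy of -61.1 kcal/mol at B3LYP-D3(BJ)/def2-SVP in the gas phase, in electronic energy, between the minima at the two ends of the path.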